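`O=C1CC[N+:2](=[CH2:1])[N-:8]1.COC(=O)O[CH:9]=[CH2:7]>>COC(=O)O[C@@H:9]1[N:8]2C(=O)CC[N:2]2[CH2:1][CH2:7]1`

`O=C1CC[N+:2](=[CH2:1])[N-:8]1.C[CH:9]=[CH2:7]>>C[C@@H:9]1[N:8]2C(=O)CC[N:2]2[CH2:1][CH2:7]1`

Read from left to right, both reactions drawn here are of one class: each is a 1,3-dipolar cycloaddition of an azomethine imine to an alkene.

Same in both reactions: the azomethine imine. Its five-membered ring is made of N2, N8, a carbonyl carbon and two methylene carbons, with the carbonyl carbon bonded to N8. Outside the ring, N2 has a double bond to the methylene carbon C1 and carries the formal positive charge; N8 carries the formal negative charge. Same alkene end too: C7 is a terminal methylene, double-bonded to C9.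

Bonds, for both reactions at once: two bonds form, C1-C7 and N8-C9. Nothing breaks outright as drawn: C1-N2 drops to a single bond, and C7-C9 drops to a single bond.

The one change is the group on C9, a reacting atom that gains a bond to N8. In the methoxycarbonyloxy member, the alkene is a vinyl carbonate, with the methoxycarbonyloxy group attached to C9 through oxygen. In the methyl member, the alkene is propene, with a methyl group on C9.

Each product is bicyclic: a new five-membered ring of C1, C7, C9, N8 and N2 shares N2 and N8 with the original ring, which keeps its carbonyl. The varied group stays on C9, now a ring carbon.

The kind of energy and the medium stay the same throughout: electronic energy, in the gas phase; for either member a barrier is the height above the separated molecules; gaps of 1.0 kcal/mol or less are left uncalled; one set of geometries, from B3LYP-D3(BJ)/def2-SVP, serves both levels. Each member's transition state is the exo one; the endo paths are not compared here.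

The methoxycarbonyloxy member's barrier stands at 14.0 kcal/mol and the methyl member's at 11.4 kcal/mol at B3LYP/def2-SVP; the methyl member's is the lower by 2.6 kcal/mol.

The methoxycarbonyloxy member comes to a barrier of 3.7 kcal/mol at B3LYP-D3(BJ)/def2-SVP, the methyl member to one of 3.5 kcal/mol; with 0.2 kcal/mol between the two, the barriers are too close to call.

The methoxycarbonyloxy member's barrier moves by -10.3 kcal/mol from B3LYP/def2-SVP to B3LYP-D3(BJ)/def2-SVP, the methyl member's by -7.9 kcal/mol; the gap, the methyl member's barrier less the methoxycarbonyloxy member's, goes from -2.6 kcal/mol to -0.2 kcal/mol: a move of 2.4 kcal/mol.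

For the 66 pairs counted in this class, which 96 reactions make up, the sizes of the moves have these medians: 9.3 kcal/mol for a barrier, 0.7 kcal/mol for a gap; for eight of ten gaps the move is 1.3 kcal/mol or less; 42 of the pairs have a gap that is called at B3LYP/def2-SVP: at B3LYP-D3(BJ)/def2-SVP the order is kept in 34 of these, turned round in none and too close to call in 8; this pair is among those counted.

As for a further pair of this class, the gap at B3LYP-D3(BJ)/def2-SVP is usually found within 1.3 kcal/mol of the gap at B3LYP/def2-SVP; a barrier by itself moves by 9.3 kcal/mol in the median, at least twice as far as a gap (0.7 kcal/mol); how true either level is lies outside these numbers.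

This pair's own move of the gap, 2.4 kcal/mol, lies beyond the 1.3 kcal/mol that covers eight cases of ten; the pair's order, called at B3LYP/def2-SVP, comes too close to call at B3LYP-D3(BJ)/def2-SVP.

How often such an estimate holds was counted on some computed cases of the class; for further cases it may hold less often.

With the geometries unchanged, a better level, ωB97M-V/def2-TZVP, gives barriers of 11.1 kcal/mol for the methoxycarbonyloxy member and 8.3 kcal/mol for the methyl member. By those values the methyl member has the lower barrier.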